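Start with what sits on the reacting atoms in the drawing: `CC(=O)c1cccc([C:7]#[N+:6][S-:9])c1.Cl[C:4]#[CH:3]>>CC(=O)c1cccc(-[c:7]2[n:6][s:9][c:4](Cl)[cH:3]2)c1`. C7 carries a benzene ring, and that ring bears an acetyl group at its meta position. C7 is joined to N6, and N6 to the terminal sulfur S9. On the alkyne, C4 bears the chlorine and C3 bears a hydrogen. Which bonds must form? C7-C3 and S9-C4 are the new bonds. The product holds a five-membered ring with nitrogen and sulfur side by side. The step drawn here, read from left to right, is a 1,3-dipolar cycloaddition of a nitrile sulfide to an alkyne.

What would you expect from the structures alone? The forecaster reasoned that the nitrile sulfide was a high-energy species with frontier orbitals close to those of the alkyne. It reasoned that the partners would need only a modest distortion. The forecaster thought that the acetyl group would sharpen the orbital match through the benzene ring. The forecaster judged that the chlorine on C4 would polarise the alkyne. For the other end of the path, the forecaster argued that two pi bonds would give way to two sigma bonds. The forecaster reasoned that the descent would be steep because the dipole sat high above ordinary molecules and the new ring gained stabilisation.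

Now you need a convention for the energies. Unless something else is named, an energy here is an electronic energy at ωB97M-V/def2-TZVP on geometries from B3LYP-D3(BJ)/def2-SVP in the gas phase, and a barrier is counted from the separated molecules. How high is the climb? The calculation gives a barrier in electronic energy above the separated molecules at ωB97M-V/def2-TZVP//B3LYP-D3(BJ)/def2-SVP in the gas phase that comes to 12.3 kcal/mol. The blind forecast of 11.0 kcal/mol for the barrier in electronic energy above the separated molecules at ωB97M-V/def2-TZVP//B3LYP-D3(BJ)/def2-SVP in the gas phase was 1.3 kcal/mol too low, which counts as a hit.

Now keep the geometries and change only the level. With the saddle point and the minima on both sides kept as optimised at B3LYP-D3(BJ)/def2-SVP, the barrier in electronic energy above the separated molecules in the gas phase comes to 8.4 kcal/mol at B3LYP-D3(BJ)/def2-SVP, 8.3 kcal/mol at B3LYP-D3(BJ)/6-31G(d), 10.4 kcal/mol at B3LYP-D3(BJ)/def2-TZVP, 14.4 kcal/mol at ωB97X-D/def2-TZVP and 12.3 kcal/mol at ωB97M-V/def2-TZVP. Take the geometry's own level as your reference. A change of basis set comes first: set against B3LYP-D3(BJ)/def2-SVP, B3LYP-D3(BJ)/6-31G(d)//B3LYP-D3(BJ)/def2-SVP moves the barrier, counted from the separated molecules, by 0.1 kcal/mol, which counts as about the same, both in electronic energy in the gas phase. Another basis set comes next: set against B3LYP-D3(BJ)/def2-SVP, B3LYP-D3(BJ)/def2-TZVP//B3LYP-D3(BJ)/def2-SVP raises the barrier, counted from the separated molecules, by 2.0 kcal/mol, both in electronic energy in the gas phase. The third comparison brings in another functional as well: set against B3LYP-D3(BJ)/def2-SVP, ωB97X-D/def2-TZVP//B3LYP-D3(BJ)/def2-SVP raises the barrier, counted from the separated molecules, by 6.1 kcal/mol, both in electronic energy in the gas phase.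

What happens once you surround the molecules with a continuum? Going from the gas phase to a conductor-like polarizable continuum model of acetonitrile at B3LYP-D3(BJ)/def2-SVP, in electronic energy, raises the barrier, counted from the separated molecules, by 1.9 kcal/mol. A further comparison stands beside it: going from the gas phase to the SMD (solvation model based on density) continuum model of acetonitrile at B3LYP-D3(BJ)/def2-SVP, in electronic energy, raises the barrier, counted from the separated molecules, by 1.5 kcal/mol. A second solvent completes the set: going from the gas phase to the SMD (solvation model based on density) continuum model of toluene at B3LYP-D3(BJ)/def2-SVP, in electronic energy, raises the barrier, counted from the separated molecules, by 1.3 kcal/mol.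

And where does the step lead? The path ends in a -87.3 kcal/mol reaction energy in electronic energy between the minima at the two ends of the path at ωB97M-V/def2-TZVP//B3LYP-D3(BJ)/def2-SVP in the gas phase. You also get a -78.6 kcal/mol reaction energy in electronic energy between the minima at the two ends of the path at B3LYP-D3(BJ)/def2-SVP in the gas phase. The two sides show a -91.8 kcal/mol reaction energy in electronic energy between the separate, relaxed molecules of the two sides at ωB97M-V/def2-TZVP//B3LYP-D3(BJ)/def2-SVP in the gas phase. The blind forecast of -72.0 kcal/mol for the reaction energy in electronic energy between the separate, relaxed molecules of the two sides at ωB97M-V/def2-TZVP//B3LYP-D3(BJ)/def2-SVP in the gas phase was 19.8 kcal/mol too high.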